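`c1ccc(O[C@@H]2C[C@@H:4]3[CH:1]=[CH:9][C@H:7]2[N:8]=[N:5]3)cc1`

Look at C4-N5 and N8-C7 in this reaction as drawn: `c1ccc(O[C@@H]2C[C@@H:4]3[CH:1]=[CH:9][C@H:7]2[N:8]=[N:5]3)cc1>>c1ccc(O[C@@H]2C[CH:4]=[CH:1][CH:9]=[CH:7]2)cc1.[N:5]#[N:8]`. As drawn, from left to right, this step is a retro-Diels-Alder loss of dinitrogen from the bicyclic adduct of an azine and an alkene.

What do you have on the left? You have one bicyclic molecule with two bridgehead carbons, C4 and C7. Three bridges of two atoms each run between them. One is the nitrogen pair, joined by a double bond, with N5 on C4 and N8 on C7. Another is a pair of carbons, also joined by a double bond, with C1 on C4 and C9 on C7. The third is a saturated pair: a methylene carbon on C4, and on C7 a carbon that carries one hydrogen and a phenoxy group.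

Which bonds are gone on the right? C4-N5 and N8-C7, two carbon-nitrogen bonds, both break. What is new? No pair of atoms is joined on the right that stood unjoined on the left; the new bonds are second and third bonds between neighbours. N5-N8 is a triple bond on the right, and that pair leaves as dinitrogen, a molecule of its own. C4-C1 rises to a double bond, and so does C7-C9, while C9-C1 drops to a single bond. The other product has a monocyclic core, a ring of six carbons that carries the phenoxy group.

What sits at the reacting atoms? On the left, C4 and C7 each carry one hydrogen beside their three ring bonds, and C1 and C9 carry one hydrogen each. The phenoxy group stands one atom away from C7.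

The comparison is of electronic energies in the gas phase; reaction energies are differences between the separate, relaxed molecules of the two sides; both levels are run on one set of geometries, from B3LYP-D3(BJ)/def2-SVP. For this step the calculation gives a reaction energy of -34.5 kcal/mol at B3LYP-D3(BJ)/def2-SVP and of -37.5 kcal/mol at ωB97M-V/def2-TZVP: the reaction energy shifts by -3.0 kcal/mol. Over 538 counted steps of this class, the median shift is -3.1 kcal/mol and eight of ten fall between -3.6 kcal/mol and -2.4 kcal/mol; this step is among those counted and lies inside that span. Given a further step of the class, take 3.1 kcal/mol off the value at B3LYP-D3(BJ)/def2-SVP, and the result estimates its reaction energy at ωB97M-V/def2-TZVP; the margin is 0.7 kcal/mol, that span's farthest reach from its median; such a margin covers the move from one level to the other and says nothing of the error left at the second. Applied to this step, the rule turns -34.5 kcal/mol into -37.6 kcal/mol (less 3.1 kcal/mol); the calculation at ωB97M-V/def2-TZVP has -37.5 kcal/mol; 0.1 kcal/mol apart, inside the margin.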